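A: Here are the bonds at stake in `CC(C)(C)[C:2](=[O:4])[SiH3:5]>>CC(C)(C)[C:2][O:4][SiH3:5]`: Si5-O4 has to form and Si5-C2 has to break.

B: Read the left side for me.

A: C2 carries the tert-butyl group, a double bond to O4, and the silicon with its three hydrogens. Silicon and O4 are both bonded to C2, so the two atoms that have to meet are neighbours of the same carbon.

B: And the right side?

A: As drawn, C2 keeps the tert-butyl group and O4 and nothing else. O4 now bears the silicon, and C2-O4 drops to a single bond.

B: What name does the step go by?

A: As drawn, from left to right, this step is a 1,2-shift of silicon from carbon to oxygen in an acylsilane.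

B: That much comes from the drawing. Where do the geometries come from?

A: The saddle point and the minima on both sides were optimised at B3LYP-D3(BJ)/def2-SVP. Every other level here is a single point on those geometries.

B: Then the open questions are these. How high is the barrier at each level? How far apart do the levels put it? And what does each level say about the right side against the left?

A: What follows is electronic energy at B3LYP-D3(BJ)/def2-SVP in the gas phase wherever nothing else is named, with each barrier counted from the reactant at its lowest located minimum.

B: Start with the shifts, then. What does going to B3LYP/def2-SVP do?

A: Going from B3LYP-D3(BJ)/def2-SVP to B3LYP/def2-SVP//B3LYP-D3(BJ)/def2-SVP, in electronic energy in the gas phase, lowers the barrier, counted from the reactant at its lowest located minimum, by 1.9 kcal/mol.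

B: And PBE0-D3(BJ)/def2-TZVP, with its different basis set?

A: Going from B3LYP-D3(BJ)/def2-SVP to PBE0-D3(BJ)/def2-TZVP//B3LYP-D3(BJ)/def2-SVP, in electronic energy in the gas phase, lowers the barrier, counted from the reactant at its lowest located minimum, by 4.5 kcal/mol.

B: Now the third functional, first with the basis set we began from.

A: Going from B3LYP-D3(BJ)/def2-SVP to ωB97X-D/def2-SVP//B3LYP-D3(BJ)/def2-SVP, in electronic energy in the gas phase, moves the barrier, counted from the reactant at its lowest located minimum, by 0.1 kcal/mol, which counts as about the same.

B: And with the other basis set?

A: Going from B3LYP-D3(BJ)/def2-SVP to ωB97X-D/6-311+G(d,p)//B3LYP-D3(BJ)/def2-SVP, in electronic energy in the gas phase, moves the barrier, counted from the reactant at its lowest located minimum, by 0.0 kcal/mol, which counts as about the same.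

B: What are the barriers themselves, taking the levels in the same sequence?

A: The step faces a barrier of 37.7 kcal/mol in electronic energy above the reactant at its lowest located minimum at B3LYP-D3(BJ)/def2-SVP in the gas phase. Next comes a barrier of 35.8 kcal/mol in electronic energy above the reactant at its lowest located minimum at B3LYP/def2-SVP//B3LYP-D3(BJ)/def2-SVP in the gas phase. Then the calculation has a barrier of 33.2 kcal/mol in electronic energy above the reactant at its lowest located minimum at PBE0-D3(BJ)/def2-TZVP//B3LYP-D3(BJ)/def2-SVP in the gas phase.

B: And the remaining two?

A: One is a barrier of 37.6 kcal/mol in electronic energy above the reactant at its lowest located minimum at ωB97X-D/def2-SVP//B3LYP-D3(BJ)/def2-SVP in the gas phase. The other is a barrier of 37.7 kcal/mol in electronic energy above the reactant at its lowest located minimum at ωB97X-D/6-311+G(d,p)//B3LYP-D3(BJ)/def2-SVP in the gas phase.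

B: Now the two ends of the step. What stands between the left side and the right side, in the same sequence?

A: The step carries a reaction energy in electronic energy between the separate, relaxed molecules of the two sides at B3LYP-D3(BJ)/def2-SVP in the gas phase that comes to 35.9 kcal/mol. Next comes a reaction energy in electronic energy between the separate, relaxed molecules of the two sides at B3LYP/def2-SVP//B3LYP-D3(BJ)/def2-SVP in the gas phase that comes to 33.8 kcal/mol. The series continues with a reaction energy in electronic energy between the separate, relaxed molecules of the two sides at PBE0-D3(BJ)/def2-TZVP//B3LYP-D3(BJ)/def2-SVP in the gas phase that comes to 33.8 kcal/mol.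

B: And the remaining two levels?

A: One gives a reaction energy in electronic energy between the separate, relaxed molecules of the two sides at ωB97X-D/def2-SVP//B3LYP-D3(BJ)/def2-SVP in the gas phase that comes to 36.7 kcal/mol. The other gives a reaction energy in electronic energy between the separate, relaxed molecules of the two sides at ωB97X-D/6-311+G(d,p)//B3LYP-D3(BJ)/def2-SVP in the gas phase that comes to 35.6 kcal/mol.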